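How high is the barrier for this step, and how far have the bonds changed at the saddle point?

Look at the drawn reaction: `C=C1CC[C@H]2C(=C)CC[C@@H](C(=C)CO)[C@H]([OH:8])[C@@H]12.Cn1cc[n+:4]([C:2](C)=O)c1.CC(=O)[O-:7]>>C=C1CC[C@H]2C(=C)CC[C@@H](C(=C)CO)[C@H]([O:8][C:2](C)=O)[C@@H]12.CC(=O)[OH:7].Cn1cc[n:4]c1`. The step is an acyl transfer from an acyl imidazolium ion to an alcohol, with a carboxylate taking the proton. The substrate carries O8 and its hydrogen H8 on a ring carbon. In the acetyl methylimidazolium, the acetyl carbon C2 is bonded to the ring nitrogen N4, which bears the positive formal charge. The acetate bears the negative charge on O7. Between the two sides of the drawing, the O8-C2 bond forms and the H8-O7 bond forms, while C2-N4 breaks and O8-H8 breaks. The products are the acetylated substrate, acetic acid and neutral methylimidazole.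

The forecaster saw the structures, the bonds that change, the method and the questions, and no number. The forecaster reasoned that the reactants would lie as a tight ion pair in the gas phase, strongly stabilised by charge attraction. It judged that the reactive acylating agent, its neutral leaving group and the neutralising of the charges would keep the intrinsic cost small. It expected O8 to reach C2 with some penalty from the two flanking carbons. The forecaster concluded with one figure for the barrier.

The forecaster thought the C2-N4 bond weak, and it expected a stretch at the transition state because the leaving group should depart easily once electron density built up at C2. Acetate was thought to be a much weaker base than an alkoxide, so the proton should move only as far as O8 was bonding to C2. Even so, the forecaster reasoned that developing positive character on O8 would push the proton toward acetate. It pictured H8 shared at the saddle point, with O8-H8 stretched.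

Now for the calculation. On the energies, the zero is the minimum at the start of the path, in gas-phase electronic energy; at the start of the path the molecules lie together as a single complex. The neural network potential OrbMol v2 gave both energies and geometries. The potential was fitted to ωB97M-V with def2-TZVPD. A small network trained on related steps at the potential's target DFT level corrected each electronic energy.

This step has a barrier of 13.7 kcal/mol; the blind forecast of 13.0 kcal/mol for the barrier lay 0.7 kcal/mol too low. It also carries a -15.0 kcal/mol reaction energy between the minima at either end, where the products lie together as one complex. A single arrangement and conformer of the partners was followed, and a lower one is not ruled out.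

Next come the bonds themselves. Bond orders are Wiberg values, by GFN2-xTB. The new bond to the acetyl carbon shows an O8-C2 separation of 1.91 Å at the saddle point, with an O8-C2 bond order of 0.36. For comparison, the product has O8-C2 at 1.36 Å in the path's last minimum.

On the acetate side, the computed structure has H8-O7 of length 1.17 Å at the saddle point, with an H8-O7 bond order of 0.48. The product has H8-O7 at 0.99 Å at the product end.

Now the leaving nitrogen. The saddle point has a C2-N4 bond order of 0.82. The calculation places a C2-N4 distance of 1.46 Å in the path's first minimum beside C2-N4 of length 1.51 Å in the transition state. The forecast of 1.75 Å for C2-N4 lay 0.24 Å too long.

There remains the hydroxyl bond. The saddle point gives it an O8-H8 bond order of 0.34. Its two geometries show O8-H8 at 1.00 Å at the reactant end and an O8-H8 distance of 1.25 Å at the saddle point. The guess of 1.20 Å for O8-H8 came out 0.05 Å too short. Electronic energies include no zero-point energy, and a hydrogen moves in this step. The drawing leaves out a hydrogen bond from a hydroxyl hydrogen of the substrate that stays on its atom to O7, present at the start. A hydrogen bond that is not drawn joins a hydroxyl hydrogen that stays on its atom to a carbonyl oxygen (two bonds from O7) at the end. The path ends with the imidazole off the carbon, and a shallow adduct in between cannot be ruled out at the reference level.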